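What barrier does the step `[CH:2]#[N+:6][CH2-:4].CC[N:1]=[C:8](C)C>>CC[N:1]1[CH2:4][N:6]=[CH:2][C:8]1(C)C` have, and what is to be allowed for on a next step of its class? In `CC[N:1]=[C:8](C)C`, an ethyl group sits on N1 and two methyl groups sit on C8, the two ends of the carbon-nitrogen double bond. In `[CH:2]#[N+:6][CH2-:4]`, C2 is a terminal carbon bearing one hydrogen and triply bonded to the positively charged N6, and C4 is a methylene end with the formal negative charge, joined to N6. As drawn, from left to right, this step is a 1,3-dipolar cycloaddition of a nitrile ylide to an imine. Two bonds form, C2-C8 and C4-N1, and C8-N1 drops to a single bond. The product `CC[N:1]1[CH2:4][N:6]=[CH:2][C:8]1(C)C` has a new five-membered ring, in which C8 bears two methyl groups, N1 the ethyl group, C4 two hydrogens, and C2 one hydrogen and a double bond to N6. Barriers from the separated molecules, in electronic energy, in the gas phase, on geometries optimised at B3LYP-D3(BJ)/def2-SVP. 6.7 kcal/mol at B3LYP-D3(BJ)/def2-SVP, 8.9 kcal/mol at B3LYP-D3(BJ)/def2-TZVP: this step's barrier moves by +2.2 kcal/mol between the two. In its class 31 steps are computed alike, median move +1.8 kcal/mol; eight of ten moves range from +1.3 kcal/mol to +2.7 kcal/mol: this step lies inside that span. On a next step computed alike the B3LYP-D3(BJ)/def2-SVP barrier and the class's median together estimate the barrier that B3LYP-D3(BJ)/def2-TZVP would give, allowance 0.9 kcal/mol: in the class itself that held for eight of ten or more of the steps. The bare distance between this step's two barriers is 2.2 kcal/mol; the class's median added gives a sum of 8.5 kcal/mol, 0.4 kcal/mol away: within the allowance. This step is one of the 31 steps counted.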